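Question: which bonds does the step `CC[C:4]([CH:5]=[CH2:2])=[CH2:1].CCOC(=O)[C:8]#[CH:9]>>CCOC(=O)[C:8]1=[CH:9][CH2:1][C:4](CC)=[CH:5][CH2:2]1` make and change, and what does the calculation give for its two sides?

The diene `[CH2:2]=[CH:5][C:4](=[CH2:1])CC` carries an ethyl group on C4, an inner carbon of its chain, and a hydrogen on the other inner carbon, C5; C1 and C2 are its two methylene ends. The alkyne `[CH:9]#[C:8]C(=O)OCC` carries an ethyl ester group on C8, joined through the carbonyl carbon, and a hydrogen on C9.

The step drawn here, read from left to right, is a Diels-Alder reaction with an alkyne as the dienophile. Turning an acyl group about its bond to the alkyne carbon can give more than one saddle point, and only one of them is given here, so its barrier is not shown to be the lowest; in a check of twelve reactions of ester and ketone alkynes (b3lyp-d3bj with def2-svp, three starts each, one group turned) two or three were found, the next about as high as the lowest on ten.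

The diene is a chain of four carbons in the order C1, C4, C5, C2, with the double bonds C4-C1 and C2-C5 joined by the single bond C5-C4. The triple bond of the alkyne is C8-C9. The product `CCOC(=O)[C:8]1=[CH:9][CH2:1][C:4](CC)=[CH:5][CH2:2]1` is a ring of six carbon atoms holding two carbon-carbon double bonds. Two bonds are new on the product side: C2-C8 forms between one methylene end and the alkyne carbon with the ester group, and C1-C9 forms between the other methylene end and the alkyne carbon with the hydrogen. C4-C1 drops to a single bond, as does C2-C5, and C5-C4 rises to a double bond, with the ethyl group on C4 and a hydrogen on C5. C8-C9 is a double bond in the product, with the ester group on C8 and a hydrogen on C9. C1 stands in the ring between C9 and C4, and C2 between C5 and C8, each as a methylene group.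

By reaction energy is meant the difference between the separate, relaxed molecules of the two sides; the geometries come from B3LYP-D3(BJ)/def2-SVP and stay the same at both levels; the comparison is of electronic energies in the gas phase. From M06-2X/def2-TZVP to ωB97M-V/def2-TZVP this step's reaction energy goes from -68.7 kcal/mol to -71.2 kcal/mol: a shift of -2.5 kcal/mol. For this class (393 counted steps), the shift has its median at -3.6 kcal/mol; -4.7 kcal/mol to -2.4 kcal/mol holds eight of ten; this step is not among those counted; it lies inside that span. For a further step of this class, the estimate of the reaction energy at ωB97M-V/def2-TZVP is the value at M06-2X/def2-TZVP less 3.6 kcal/mol, with a margin of 1.2 kcal/mol, as far as that span reaches from the median; the margin is on the shift between the two levels alone, not on how accurate either level is. This step by the rule: -68.7 kcal/mol less 3.6 kcal/mol comes to -72.3 kcal/mol; the calculation at ωB97M-V/def2-TZVP has -71.2 kcal/mol; the two values lie 1.1 kcal/mol apart, inside the margin; the rule aside, 2.5 kcal/mol separates the value at M06-2X/def2-TZVP from the value at ωB97M-V/def2-TZVP.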